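`CS[C:6]([O:9][C@@H:8](CC1OCCO1)[CH2:2]C)=[S:4]>>C/[CH:2]=[CH:8]/CC1OCCO1.CS[C:6](=[O:9])[SH:4]`

`CS[C:6]([O:9][C@@H:8](CC(F)(F)F)[CH2:2]C)=[S:4]>>C/[CH:2]=[CH:8]/CC(F)(F)F.CS[C:6](=[O:9])[SH:4]`

The two reactions drawn here belong to one class: read from left to right, each is a Chugaev elimination.

One group is swapped between the two structures: the 1,3-dioxolan-2-yl member carries a 1,3-dioxolan-2-yl group where the trifluoromethyl member carries a trifluoromethyl group. Everything else is drawn alike, labels included. Each reactant is a methyl xanthate of a secondary alcohol: C6 holds a methylthio group, the double-bonded S4 and O9, and O9 leads on to the stereocentre C8. C8 has two carbon arms. One is an ethyl group, whose methylene carbon C2 holds H2. The other is a methylene carbon bearing the swapped group. That methylene carbon is next to C8, and the swapped group hangs on it, further off and outside the reacting atoms.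

In both members H2 goes from C2 to S4: H2-S4 forms, H2-C2 breaks, and C8-O9 breaks too. H2, S4, C6, O9, C8 and C2 make up a ring of six atoms at the transition state. C2-C8 rises to a double bond, O9-C6 rises to a double bond, and C6-S4 drops to a single bond. Each reaction gives two products: a trans alkene that still has the swapped group on its methylene carbon, and a molecule in which C6 holds the methylthio group, O9 as carbonyl oxygen, and S4 bearing the former H2.

Two barriers that lie 1.0 kcal/mol or less apart count as too close to call; the numbers compared are electronic energies in the gas phase; both members' barriers are counted from the reactant at its lowest located minimum; each structure is the one optimised at B3LYP-D3(BJ)/def2-SVP, whatever the level of its energy.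

At B3LYP-D3(BJ)/def2-SVP one finds a barrier of 36.7 kcal/mol for the 1,3-dioxolan-2-yl member and of 38.4 kcal/mol for the trifluoromethyl member; the gap is 1.7 kcal/mol, and the lower barrier is the 1,3-dioxolan-2-yl member's.

The 1,3-dioxolan-2-yl member's barrier stands at 41.8 kcal/mol and the trifluoromethyl member's at 43.1 kcal/mol at ωB97M-V/def2-TZVP; the gap is 1.3 kcal/mol, and the lower barrier is the 1,3-dioxolan-2-yl member's.

From B3LYP-D3(BJ)/def2-SVP to ωB97M-V/def2-TZVP the 1,3-dioxolan-2-yl member's barrier moves by +5.1 kcal/mol and the trifluoromethyl member's by +4.7 kcal/mol; the gap between the two, counted as the trifluoromethyl member's barrier less the 1,3-dioxolan-2-yl member's, changes from +1.7 kcal/mol to +1.3 kcal/mol, by 0.4 kcal/mol.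

With 118 pairs of 132 reactions of this class counted, by size, the median move is 5.8 kcal/mol for a barrier and 0.8 kcal/mol for a gap, and eight gaps of ten move by 1.5 kcal/mol or less; of the 85 pairs with a called gap at B3LYP-D3(BJ)/def2-SVP the order is the same at ωB97M-V/def2-TZVP for 64, the other way round for 1 and too close to call for 20; this pair is among those counted.

Should a further pair of this class come up, take the gap at B3LYP-D3(BJ)/def2-SVP as the estimate of the gap at ωB97M-V/def2-TZVP, usually to within 1.5 kcal/mol; the barriers themselves move at least twice as far: 5.8 kcal/mol in the median against 0.8 kcal/mol; how true either level is lies outside these numbers.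

The gap of this pair moves by 0.4 kcal/mol, which lies within the 1.5 kcal/mol that covers eight cases of ten; the 1,3-dioxolan-2-yl member has the lower barrier at B3LYP-D3(BJ)/def2-SVP and at ωB97M-V/def2-TZVP alike: the order holds.

How often such an estimate holds was counted on some computed cases of the class; for further cases it may hold less often.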